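`CC[n:9]1[n:1][c:8](-c2ccc(C(C)=O)cc2)[o:6][c:3]1=O`

Before any numbers, I read the drawing the way I read a starting material on an order form. An ethyl group sits on N9, a phenyl ring carrying an acetyl group at its para position sits on C8, and a carbonyl oxygen sits on C3. N1 and O6 carry no group at all: N1 stands between N9 and C8, and O6 stands between C8 and C3. The reaction as drawn is `CC[n:9]1[n:1][c:8](-c2ccc(C(C)=O)cc2)[o:6][c:3]1=O>>CC[N-:9][N+:1]#[C:8]c1ccc(C(C)=O)cc1.O=[C:3]=[O:6]`.

As drawn, from left to right, this step is a loss of carbon dioxide from a 1,3,4-oxadiazol-2(3H)-one to a nitrile imine.

The starting material `CC[n:9]1[n:1][c:8](-c2ccc(C(C)=O)cc2)[o:6][c:3]1=O` is a five-membered ring made of N9, N1, C8, O6 and C3, with the benzene ring joined to it through C8. C3 is a carbonyl carbon with N9 on one side and O6 on the other. C8 is bonded to N1, to O6 and to a carbon of the aryl group. Written with localised bonds, the ring has its carbon-nitrogen double bond between C8 and N1.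

Two bonds break, C8-O6 and N9-C3, and no new connection between atoms is drawn. Both lie in the ring, and cutting both opens it into two fragments. One fragment holds C3, O6 and the carbonyl oxygen on C3. It leaves as carbon dioxide, `O=[C:3]=[O:6]`, in which C3-O6 rises to a double bond. The other fragment holds N9, N1 and C8 with their groups, and it is the nitrile imine `CC[N-:9][N+:1]#[C:8]c1ccc(C(C)=O)cc1`. There C8 and N1 are joined by a triple bond, N1 carries a formal positive charge and N9 a formal negative charge. N1 and N9 stay bonded to each other. The ethyl group stays on N9 and the aryl group stays on C8. The acetyl group is drawn the same on both sides. One neutral ring molecule thus gives two molecules: carbon dioxide with no formal charges, and a chain with both formal charges on neighbouring nitrogens.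

How far a bond has come means the share that it has made of its change in Wiberg bond order between the path's two ends; energies are electronic, at B3LYP-D3(BJ)/def2-SVP, in the gas phase, counted from the minimum at the reactant end of the path. 54.7 kcal/mol up to the saddle point, +42.5 kcal/mol from end to end of the path. At the saddle point C8-O6 measures 2.47 Å (bond order 0.12) and N9-C3 measures 1.67 Å (bond order 0.61). On the mean the two breaking bonds have come 68% of their way at the saddle point; the 98 steps of its class computed alike show a median of 69%, eight of ten between 68% and 70%: this step lies at the lower edge of that span, within a point of its end. Halved at the median of their reaction energies, +38.4 kcal/mol, these steps show a median of 70% at the saddle points of the less uphill half and of 68% in the other half: 2 points apart, the less uphill half the further along, but step by step the tie is weak (a correlation of -0.44 between reaction energy and progress; short of -0.50): in this class the two halves do not part clearly; this step is of the more uphill half. Its class beside two others computed alike, in the order of their median reaction energies; each gives that median and the median of how far the bonds have come at the saddle points: a gas-phase insertion of a singlet carbene into the O-H bond of a single alcohol molecule, 86 steps: -65.5 kcal/mol, 48%; a ring closure of an N-acyl nitrile imine to a 1,3,4-oxadiazole, 101 steps: -31.7 kcal/mol, 16%; this step's class, 98 steps: +38.4 kcal/mol, 69%. Of every 100 steps of this step's class 99 have the bond in C8-O6's place further along at the saddle point, 0 the one in N9-C3's place, and in 1 the two are level or no call can be made; in this step C8-O6 is the further along. A next step of this step's class has one point to allow for around the class's median: eight of ten or more of its steps keep within that. At the more reliable ωB97M-V/def2-TZVP the median reaction energy for the ring closure of an N-acyl nitrile imine to a 1,3,4-oxadiazole would be about -41 kcal/mol in place of -31.7 kcal/mol.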